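`CC(=O)c1ccc([C:3](=O)[O:6]/[CH:8]=[N:5]/C)cc1`

N5-C3 has to be made and O6-C3 has to be broken in `CC(=O)c1ccc([C:3](=O)[O:6]/[CH:8]=[N:5]/C)cc1>>CC(=O)c1ccc([C:3](=O)[N:5](C)[CH:8]=[O:6])cc1`. The step drawn here, read from left to right, is a Mumm rearrangement.

What is the reactant? It is a benzene ring with two groups at opposite ring positions: an acetyl group and a carbonyl group whose carbon is C3. C3 is bonded to the ring, to its doubly bonded oxygen and to O6. O6 links C3 to C8. C8 bears one hydrogen and is doubly bonded to N5, and N5 carries a methyl group.

Where do the reacting atoms lie? C3, O6, C8 and N5 form an open chain, with N5 three bonds from C3 as drawn. The new bond joins the two ends of this chain, and the carbonyl group on C3 passes from O6 to N5.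

What becomes of the links at C8? C8 stays bonded to both O6 and N5. C8-O6 rises to a double bond, and C8-N5 drops to a single bond. The hydrogen on C8 and the methyl group on N5 stay where they are.

Which parts stand apart from the change? The benzene ring, the acetyl group and the doubly bonded oxygen on C3 appear unchanged on both sides.

What is new in the product? N5 now bears three carbon groups: the carbonyl carbon C3, the methyl group and C8. C8 has become a formyl carbon, with its hydrogen and a double bond to O6, which is now a terminal oxygen.

Both barriers are electronic energies in the gas phase, counted from the reactant at its lowest located minimum, on geometries from B3LYP-D3(BJ)/def2-SVP. At M06-2X/def2-TZVP this step's barrier is 27.0 kcal/mol, at ωB97M-V/def2-TZVP 24.1 kcal/mol: a move by -2.9 kcal/mol. Among the 39 steps of its class computed alike the median move is -2.5 kcal/mol; between -2.9 kcal/mol and -2.1 kcal/mol lie eight of ten: this step lies at the lower edge of that span. In eight of ten or more of these steps the class's median, added to the barrier at M06-2X/def2-TZVP, gave the barrier at ωB97M-V/def2-TZVP to within 0.4 kcal/mol: on a next step of the class computed alike allow for that much. On this step itself 27.0 kcal/mol with the median added gives 24.5 kcal/mol, 0.4 kcal/mol from the 24.1 kcal/mol at ωB97M-V/def2-TZVP: within that allowance.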